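A forecaster working blind could see the structures, the bonds that change, the level and the medium; it could see no number of the calculation. What lay before it was this step: `O=[S@:5]1[O:7][CH2:4][CH:9]=[CH:8][C@H:1]1c1ccc(Br)cc1>>O=[S:5]=[O:7].Brc1ccc(/[CH:1]=[CH:8]/[CH:9]=[CH2:4])cc1`. As drawn, from left to right, this step is a retro-hetero-Diels-Alder loss of sulfur dioxide from a sultine to a diene.

The reactant is a six-membered ring closed through S5, O7, C4, C9, C8 and C1. S5 also bears a doubly bonded oxygen outside the ring, C1 bears a bromophenyl group, and C4 is a methylene end. C8 and C9 share the one carbon-carbon double bond of the ring. Two bonds break, C1-S5 and C4-O7. In the drawn product, C8-C9 drops to a single bond, while C1-C8 and C9-C4 each rise to a double bond. O7-S5 also rises to a double bond, so S5 and its two oxygens leave as sulfur dioxide. The carbon chain remains as a diene with the aryl ring on C1.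

The forecaster pictured six electrons moving in a cycle as the ring opened. It reasoned that the C1-S5 bond was long and weak. The forecaster argued that cleavage there would build benzylic character at C1, stabilised by the bromophenyl ring and by allylic conjugation with C8. The forecaster expected C1-S5 to stretch further at the transition state than C4-O7. It reasoned that C4-O7 was shorter and stronger and that the methylene end had no aryl stabilisation, so that bond should stay less extended. For the energy, the forecaster reasoned that release of stable sulfur dioxide and a conjugated aryl diene would favour fragmentation. It expected entropy to favour two fragments over one ring, and it reasoned that both factors should ease the free-energy barrier. The forecaster pictured partly broken bonds, an unfinished diene and fragments still in contact at the transition state, and it concluded that the transition state should be central.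

The calculation locates a transition state that carries a single imaginary frequency of 426i cm-1. The path runs in one stage. The next question is how long the two breaking bonds have become. On the sulfur side the stretch runs from C1-S5 at 1.90 Å at the reactant end of the path to C1-S5 at 2.38 Å at the transition state. The forecast of 2.45 Å for C1-S5 came out 0.07 Å too long, which counts as a hit. On the oxygen side the corresponding pair is C4-O7 at 1.43 Å at the reactant end of the path and C4-O7 at 1.89 Å at the transition state. The forecast of 2.10 Å for C4-O7 came out 0.21 Å too long. Turning to the motion across the saddle point, of the stretching of the two breaking bonds in the imaginary mode, C4-O7 makes up 87%.

Next comes the height of the climb. The level is ωB97M-V/def2-TZVP//B3LYP-D3(BJ)/def2-SVP in the gas phase and the energies are given in free energy (low modes after Grimme, 1 M), unless something else is named; a barrier is counted from the minimum at the reactant end of the path. The step as a whole comes to a reaction energy of -1.1 kcal/mol in free energy (low modes after Grimme, 1 M) between the minima at the two ends of the path at ωB97M-V/def2-TZVP//B3LYP-D3(BJ)/def2-SVP in the gas phase. Reaching the transition state from the ring costs a barrier in free energy (low modes after Grimme, 1 M) above the minimum at the reactant end of the path at ωB97M-V/def2-TZVP//B3LYP-D3(BJ)/def2-SVP in the gas phase that comes to 21.8 kcal/mol. The blind forecast of 22.0 kcal/mol for the barrier in free energy (low modes after Grimme, 1 M) above the minimum at the reactant end of the path at ωB97M-V/def2-TZVP//B3LYP-D3(BJ)/def2-SVP in the gas phase came out 0.2 kcal/mol too high, which counts as a hit.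

What remains is the electronic look of the transition state. Bond orders are Wiberg bond orders in the IAO basis and charges are IAO charges, at B3LYP-D3(BJ)/def2-SVP. The ring oxygen O7 goes from a charge of -0.56 e on O7 at the reactant end of the path to a charge of -0.66 e on O7 at the transition state. The sulfur atom shows a charge of 1.23 e on S5 at the reactant end of the path and a charge of 1.23 e on S5 at the transition state. Along the carbon chain the transition state has a C1-C8 bond order of 1.34, a C9-C4 bond order of 1.36 and a C8-C9 bond order of 1.48. In the departing fragment the transition state has an O7-S5 bond order of 1.09.

How far have the two breaking bonds come? The bond order of C4-O7 at the transition state, 0.46, is larger than that of C1-S5, 0.34. Measured against the whole path, C1-S5 has made 59% of its change in bond order at the transition state, and C4-O7 has made 52% of its change in bond order. The two breaking bonds have made 55% of their change in bond order on average. The blind forecast that the transition state would be central holds: the transition state is central.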